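Look at the two molecules as drawn before you think about any energy. The azide `[N-:3]=[N+:6]=[N:2]c1ccc(C(F)(F)F)cc1` hangs its three nitrogens on a benzene ring through N2, and that ring carries a trifluoromethyl group at the position opposite. N6 sits in the middle with the formal positive charge, and N3 is the terminal atom with the formal negative charge. The alkyne `[CH:8]#[C:7]C#N` has a cyano group on C7 and a single hydrogen on C8. What must happen to reach `N#C[c:7]1[cH:8][n:3][n:6][n:2]1-c1ccc(C(F)(F)F)cc1`? N2-C7 forms and N3-C8 forms, and a five-membered ring is the result, with the cyano group and the aryl group on neighbouring ring atoms.

Now you ask how high the saddle point lies, and at once a second question comes up: how high in which kind of energy, and by which method? Let us fix a convention: what follows is electronic energy at ωB97M-V/def2-TZVP on geometries from B3LYP-D3(BJ)/def2-SVP in the gas phase wherever nothing else is named, with each barrier counted from the complex of the two partners. In that convention the climb comes out as a barrier of 22.2 kcal/mol in electronic energy above the complex of the two partners at ωB97M-V/def2-TZVP//B3LYP-D3(BJ)/def2-SVP in the gas phase.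

Walk through the kinds of energy one by one. What does the zero-point energy do? As the frequencies have it, going from electronic energy to electronic energy with zero-point energy at B3LYP-D3(BJ)/def2-SVP in the gas phase moves the barrier, counted from the complex of the two partners, by 0.1 kcal/mol, which counts as about the same. And the enthalpy? Here going from electronic energy to enthalpy at B3LYP-D3(BJ)/def2-SVP in the gas phase moves the barrier, counted from the complex of the two partners, by 0.9 kcal/mol, which counts as about the same. The free energy is the next stop, where going from electronic energy to free energy (harmonic, 1 atm) at B3LYP-D3(BJ)/def2-SVP in the gas phase raises the barrier, counted from the complex of the two partners, by 4.0 kcal/mol.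

You will also meet a gentler handling of the soft vibrations. After Grimme, the entropy of each vibration is placed between that of a harmonic oscillator and that of a free rotor, closer to the rotor the softer the vibration, while zero-point energy and enthalpy stay harmonic. With that handling, going from electronic energy to free energy (low modes after Grimme, 1 atm) at B3LYP-D3(BJ)/def2-SVP in the gas phase raises the barrier, counted from the complex of the two partners, by 2.2 kcal/mol.

What about the method, with the geometries left untouched? Side by side, keeping the structures of the saddle point and of the minima on both sides as B3LYP-D3(BJ)/def2-SVP gave them, the barrier in electronic energy above the complex of the two partners in the gas phase is 17.6 kcal/mol at B3LYP-D3(BJ)/def2-SVP, 19.6 kcal/mol at B3LYP-D3(BJ)/def2-TZVP, 18.2 kcal/mol at PBE0-D3(BJ)/def2-TZVP and 22.2 kcal/mol at ωB97M-V/def2-TZVP. Against the geometry's own method, in electronic energy in the gas phase, the change from B3LYP-D3(BJ)/def2-SVP to B3LYP-D3(BJ)/def2-TZVP//B3LYP-D3(BJ)/def2-SVP raises the barrier, counted from the complex of the two partners, by 1.9 kcal/mol. For the other functional, in electronic energy in the gas phase, the change from B3LYP-D3(BJ)/def2-SVP to PBE0-D3(BJ)/def2-TZVP//B3LYP-D3(BJ)/def2-SVP moves the barrier, counted from the complex of the two partners, by 0.6 kcal/mol, which counts as about the same.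

Which number do you quote for the other standard state? The same saddle point then shows a barrier of 26.1 kcal/mol in free energy (harmonic, 1 M) above the complex of the two partners at ωB97M-V/def2-TZVP//B3LYP-D3(BJ)/def2-SVP in the gas phase.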